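Which bonds have to be made and which broken in `CC(C)(c1ccc(F)cc1)[C:3]#[CH:4].Cl[B:6](Cl)[Cl:7]>>CC(C)(c1ccc(F)cc1)/[C:3](=[CH:4]/[B:6](Cl)Cl)[Cl:7]`?

The step drawn here, read from left to right, is a haloboration of an alkyne, boron and the halogen adding to one side over four centres. C4-B6 and C3-Cl7 are the bonds to be made, and B6-Cl7 is the bond to be broken.

What are the two molecules? The one on the left is a terminal alkyne, with C3 and C4 joined by a triple bond. C4 stands at the end of the chain and carries one hydrogen. C3 carries a quaternary carbon, and that carbon bears two methyl groups and a phenyl ring with a fluorine para to the point of attachment. The other molecule is boron trichloride: B6 is bound to three chlorines, and Cl7 is the one of the three that changes partner.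

Which end of the alkyne takes which atom? Boron goes to the terminal carbon C4, the one with the hydrogen. Chlorine goes to C3, the carbon next to the quaternary centre.

What is new in the product? C4-C3, a triple bond in the alkyne, is a double bond here, and it now carries a dichloroboryl group on C4 and a chlorine on C3. As drawn, B6 and Cl7 stand cis to each other across that double bond, and the quaternary carbon stands trans to B6.

Electronic energies in the gas phase, barriers from the separated molecules; both levels on geometries from B3LYP-D3(BJ)/def2-SVP. Between B3LYP-D3(BJ)/def2-SVP and ωB97M-V/def2-TZVP this step's barrier moves by +4.8 kcal/mol: from 5.3 kcal/mol to 10.1 kcal/mol. The moves of 87 steps computed alike in its class have the median +4.5 kcal/mol; the middle eight tenths reach from +3.1 kcal/mol to +5.2 kcal/mol: this step lies inside that span. What carries over to a next step computed alike is the barrier at B3LYP-D3(BJ)/def2-SVP plus the class's median, with an allowance of 1.4 kcal/mol, as an estimate of the barrier at ωB97M-V/def2-TZVP: in eight of ten cases or more a counted step stayed within the allowance. This step's own barriers, 5.3 kcal/mol at B3LYP-D3(BJ)/def2-SVP and 10.1 kcal/mol at ωB97M-V/def2-TZVP, differ by 4.8 kcal/mol; the class's median added gives a sum of 9.8 kcal/mol, 0.3 kcal/mol away: within the allowance. This step belongs to the 87 steps counted.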